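`CCC[CH2:4][OH:3].FC(F)[C:5](C(F)(F)F)=[O:8]>>CCC[CH:4]=[O:3].FC(F)[C@H:5](C(F)(F)F)[OH:8]`

`CCC[CH2:4][OH:3].FC(F)(F)[C:5](C1CC1)=[O:8]>>CCC[CH:4]=[O:3].FC(F)(F)[C@H:5](C1CC1)[OH:8]`

As drawn, from left to right, either reaction is an uncatalysed transfer of two hydrogens from an alcohol to a carbonyl group.

The one change between the two structures is the group on C5: a difluoromethyl group in the difluoromethyl member, a cyclopropyl group in the cyclopropyl member. That group sits directly on C5, an atom that gains a bond, and is attached through a carbon of its own. The difluoromethyl group is one carbon bearing two fluorines and a hydrogen. The cyclopropyl group is a three-membered carbon ring. The rest of the ketone is the same in both members: C5 carries a trifluoromethyl group and is double-bonded to O8. The partner is also the same: butanol, a straight four-carbon chain with C4 at its end. C4 bears the hydroxyl oxygen O3, which holds H3, and H4 is one of the two hydrogens on C4. In both members two bonds form and two break: H4-C5 and H3-O8 form, H4-C4 and O3-H3 break. C4-O3 rises to a double bond and C5-O8 drops to a single bond. The products are butanal, with C4 as its aldehyde carbon, and a secondary alcohol in which C5 bears the former H4, the hydroxyl oxygen O8 with the former H3, the trifluoromethyl group and the group that differs.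

The zero of both barriers is the separated molecules; the numbers compared are electronic energies at B3LYP-D3(BJ)/def2-SVP; the energies in both media rest on the geometries optimised in the gas phase; which barrier is the lower is said only for gaps over 1.0 kcal/mol. In the gas phase one finds a barrier of 8.4 kcal/mol for the difluoromethyl member and of 16.9 kcal/mol for the cyclopropyl member, a gap of 8.5 kcal/mol with the difluoromethyl member as the lower. The difluoromethyl member's barrier stands at 11.0 kcal/mol and the cyclopropyl member's at 19.5 kcal/mol in a conductor-like polarizable continuum model of acetonitrile; between the two lies a gap of 8.5 kcal/mol, the difluoromethyl member being the lower. Going from the gas phase to the conductor-like model of acetonitrile, the barrier of the difluoromethyl member moves by +2.6 kcal/mol, that of the cyclopropyl member by +2.6 kcal/mol: taken as the cyclopropyl member's barrier less the difluoromethyl member's, the gap is +8.5 kcal/mol before the change and after, the same to the tenth. Taking the counted pairs of the class together, 271 pairs of 267 reactions, a gap moves by 0.4 kcal/mol in the median where a barrier moves by 2.4 kcal/mol (sizes alone), and by 0.9 kcal/mol or less in eight pairs of ten; 163 of the pairs have a gap that is called in the gas phase: in the conductor-like model of acetonitrile the order is kept in 133 of these, turned round in none and too close to call in 30; this pair is one of those counted. Should a further pair of this class come up, the gap in the gas phase carries over to the conductor-like model of acetonitrile as it is, within 0.9 kcal/mol in eight cases of ten; a barrier by itself moves by 2.4 kcal/mol in the median, at least twice as far as a gap (0.4 kcal/mol); how true the continuum model is lies outside these numbers. With 0.0 kcal/mol, the move of this pair's gap lies within the allowance of 0.9 kcal/mol; the order of the two holds, with the difluoromethyl member the lower in the gas phase as in the conductor-like model of acetonitrile.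

How often such an estimate holds was counted on some computed cases of the class; for further cases it may hold less often.

B3LYP-D3(BJ)/def2-SVP puts the gas-phase barriers too low: on the same geometries ωB97M-V/def2-TZVP gives 18.6 kcal/mol for the difluoromethyl member and 26.1 kcal/mol for the cyclopropyl member.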